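Look at what sits on the reacting atoms in this step: `C/[N:2]=[CH:1]/[O:5][C:9](=O)CC#N>>C[N:2]([CH:1]=[O:5])[C:9](=O)CC#N`. As drawn, from left to right, this step is a Mumm rearrangement. What do you find on N2 in the reactant? A methyl group, and a double bond to C1. C1 carries one hydrogen and a single bond to O5. And O5? It links C1 to C9, a carbonyl carbon whose other neighbour is a methylene group bearing the cyano group. Which bonds change? C9 passes from O5 to N2: N2-C9 forms and O5-C9 breaks. C1-O5 rises to a double bond, and C1-N2 drops to a single bond. In the product, N2 bears three carbons: the methyl carbon, C9 and C1, and C1 with O5 makes a formyl group. A solvent model enters by single points alone, on the geometries optimised in the gas phase; barriers are heights above the reactant at its lowest located minimum; one level serves throughout, B3LYP-D3(BJ)/def2-SVP, and the energies are electronic. This step's barrier stands at 16.9 kcal/mol in a conductor-like polarizable continuum model of acetonitrile and at 16.7 kcal/mol in the SMD (solvation model based on density) continuum model of acetonitrile: the change of model shifts the barrier by -0.2 kcal/mol. Across the 155 steps counted in this class, the same change of model shifts the barrier by -0.5 kcal/mol in the median, and by -0.8 kcal/mol to -0.3 kcal/mol in eight of ten; this step belongs to those counted and lies above that span. If a further step of this class is in question, its barrier in the conductor-like model of acetonitrile less 0.5 kcal/mol stands for the one in the SMD model of acetonitrile, in most cases within 0.3 kcal/mol (so far does the span reach from its median); that margin is on the change of model alone; more than half of the median shift is margin here (0.3 kcal/mol of 0.5 kcal/mol): the direction carries to a further step, the size much less so. Worked through for this step, 16.9 kcal/mol less 0.5 kcal/mol equals 16.4 kcal/mol; computed in the SMD model of acetonitrile, the barrier is 16.7 kcal/mol, a distance of 0.3 kcal/mol, inside the margin; had nothing been taken off, only 0.2 kcal/mol would lie between the two: this step is served better without the rule; a step past the span's end nearer the median may still be inside the margin, which goes by the longer side.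

How often such an estimate holds was counted on some computed cases of the class; for further cases it may hold less often.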